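`C[C:1](Cl)=[C:9]=O.C1C[CH:2]=[CH:7]O1>>C[C@@:1]1(Cl)[C:9](=O)[C@H:2]2CCO[C@@H:7]12`

Drawn here are a ketene with a methyl group and a chlorine on its end carbon, and a five-membered cyclic enol ether. C1-C7 forms and C9-C2 forms, which closes a four-membered ring. Is it the carbonyl carbon of the ketene whose charge turns furthest toward negative on the way to the transition state?

As for the names of the two molecules, partner A is `C[C:1](Cl)=[C:9]=O`, which bears C1 and C9, and partner B is `[CH:2]1=[CH:7]OCC1`, which bears C2 and C7. In the calculation, where the path begins, the two partners lie side by side in one complex.

In e, and in the order reactant end of the path, transition state, product end, the labelled atoms bear these IAO charges, at B3LYP-D3(BJ)/def2-SVP: C1 -0.18, -0.18, -0.01; C9 0.40, 0.29, 0.37; C2 -0.24, -0.20, -0.19; C7 0.06, 0.17, 0.08.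

C9 is the middle carbon of the ketene, double-bonded to the oxygen on one side and to C1 on the other, and the largest shift toward negative charge among the labelled atoms on the way to the transition state is C9's: 0.11 e.

C7 is the ring carbon of the double bond that sits next to the ring oxygen, and on the way to the transition state C7 has become more positive by 0.11 e: the largest such shift among the labelled atoms.

The Wiberg bond orders (IAO basis, at B3LYP-D3(BJ)/def2-SVP) of the bonds that change, again at the reactant end of the path, the transition state and the product end: C1-C7 0.00, 0.04, 0.93; C9-C2 0.00, 0.40, 0.94; C1-C9 1.68, 1.56, 0.92; C2-C7 1.83, 1.41, 0.96.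

C9-C2 joins the ketene's carbonyl carbon to the alkene carbon next to a ring methylene group, while C1-C7 joins the chlorine-bearing carbon to the carbon beside the ring oxygen; of the bonds that form or break, C9-C2, which forms, has come furthest at the transition state, 43% of its change in bond order, and C1-C7, which forms, least, 4%.

For the shapes of the ketene and of the enol ether ring, to reach its shape at the transition state partner A needs 21.1 kcal/mol of electronic energy and partner B 4.7 kcal/mol at B3LYP-D3(BJ)/def2-SVP in the gas phase: the larger part of the distortion is partner A's. Beside that cost the calculation puts an electronic interaction energy of -26.8 kcal/mol between the two distorted partners at the transition state at B3LYP-D3(BJ)/def2-SVP in the gas phase.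

The Wiberg orders of an atom's own changing bonds, summed at the reactant end of the path, then at the transition state, then at the product end: C9 (C9-C2 and C1-C9): 1.68, 1.96, 1.86, with its highest value at the transition state; C7 (C1-C7 and C2-C7): 1.83, 1.45, 1.89, with its lowest value at the transition state.

For the closure of the four-membered ring from the ketene and the enol ether the computed result is a 4.5 kcal/mol barrier in electronic energy above the separated molecules at ωB97M-V/def2-TZVP//B3LYP-D3(BJ)/def2-SVP in the gas phase.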